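`C[C:9](=O)[OH:1].C=N[C:6]#[N:8]`

Both reactions add acetic acid, `C[C:9](=O)[OH:1]`, to the carbon-nitrogen triple bond of a nitrile. As drawn, the hydroxyl oxygen O1 sits on the carbonyl carbon C9 in the acid, and C6 is triply bonded to N8 in the nitrile. In the product O1 is bonded to C6 and the acetyl carbon C9 to N8. Two bonds form, C9-N8 and O1-C6, and one bond, C9-O1, breaks. The four reacting atoms make up a ring of four at the saddle point.

The one thing changed is the group on C6. In `C=N[C:6]#[N:8]` it is a methylideneamino group, bonded to C6 through its nitrogen. In `C[C:6]#[N:8]` it is a methyl group. The change therefore sits directly on an atom that gains a bond, and next to N8.

The forecaster reasoned that the main demand of the step would fall on C6, which should take up electron density from the incoming oxygen. It reasoned that a methyl group would leave this carbon only moderately receptive. The forecaster thought the methylideneamino group would pull electron density away from C6 and would spread out the charge that builds up on the nitrile unit. It reasoned that the new conjugation in the product would be felt in part at the saddle point. The forecaster judged that the same group would make N8 a weaker partner for C9, but it thought this penalty would be small.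

For the energies, what follows is electronic energy at B3LYP-D3/TZVP in the gas phase wherever nothing else is named, with each barrier counted from the separate reactants, each as the data set optimised it on its own. The energies are the RGD1 data set's own, at B3LYP-D3/TZVP; the set assigned each saddle point to its reaction with a trained classifier and reports no path followed from any of them at a DFT level; bond orders and charges are ours, at B3LYP-D3(BJ)/def2-SVP on the data set's geometries. On which member comes out where: the blind forecast that the methylideneamino member would have the lower barrier holds: the barrier in electronic energy at B3LYP-D3/TZVP in the gas phase (above the separate reactants, each as the data set optimised it on its own) for the methyl member, 50.7 kcal/mol, is higher than that for the methylideneamino member, 44.0 kcal/mol. The calculation gives the difference directly: the barrier in electronic energy at B3LYP-D3/TZVP in the gas phase (above the separate reactants, each as the data set optimised it on its own) of the methylideneamino member lies 6.7 kcal/mol below that of the methyl member. On the size of that gap: the blind forecast of 4.0 kcal/mol for the gap by which the methylideneamino member would lie below the other, both barriers taken in electronic energy at B3LYP-D3/TZVP in the gas phase (above the separate reactants, each as the data set optimised it on its own), came out 2.7 kcal/mol too small.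

Now the two saddle points, side by side. For what comes next, by bond order is meant the Wiberg bond order in the IAO basis, by charge the IAO charge, at B3LYP-D3(BJ)/def2-SVP on the data set's geometries. The group stands on C6. The bond to ask about at once is O1-C6, and the calculation finds that O1-C6 at the transition state of the methyl member, 1.84 Å, is shorter than that bond at the transition state of the methylideneamino member, 1.93 Å. Next comes the other new bond, where C9-N8 at the transition state of the methylideneamino member, 1.80 Å, is shorter than that bond at the transition state of the methyl member, 1.87 Å. For the breaking bond, the two members are about the same in the C9-O1 distance and the charge on C9, all at the transition state. Within each member the calculation finds that at the transition state of the methylideneamino member, O1-C6 is less advanced than C9-O1, and that at the transition state of the methyl member, C9-O1 is further along than O1-C6. As to position, the transition state is central in both members.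

The product side differs as well: the reaction energy in electronic energy at B3LYP-D3/TZVP in the gas phase (between the molecules of the two sides, each as the data set optimised it on its own) for the methylideneamino member, -21.3 kcal/mol, is lower than that for the methyl member, -14.1 kcal/mol.

The charges on the reacting atoms remain. On the substituted carbon, the charge on C6 at the transition state of the methylideneamino member, 0.34 e, is more positive than that at the transition state of the methyl member, 0.29 e. On its nitrogen neighbour, the charge on N8 at the transition state of the methyl member, -0.33 e, is more negative than that at the transition state of the methylideneamino member, -0.29 e. On the oxygen that changes partners, the charge on O1 at the transition state of the methylideneamino member, -0.64 e, is more negative than that at the transition state of the methyl member, -0.59 e. Which of these charges goes with the barrier in this pair?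

In this pair the lower barrier in electronic energy at B3LYP-D3/TZVP in the gas phase goes with the more negative charge on O1 at the transition state.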